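The groups around the reacting centres can be read straight from the drawings. In `C=C/[CH:2]=[N+:4](/C)[O-:6]`, C2 bears a vinyl group and one hydrogen and is doubly bonded to N4. N4 carries a methyl group and O6, with a formal positive charge on N4 and a formal negative charge on O6. In `C[C:8](C)=[N:3]C(F)(F)F`, a double bond joins C8 to N3; C8 carries two methyl groups and N3 carries the trifluoromethyl group.

Drawn in full, the step is `C=C/[CH:2]=[N+:4](/C)[O-:6].C[C:8](C)=[N:3]C(F)(F)F>>C=C[C@H:2]1[N:4](C)[O:6][C:8](C)(C)[N:3]1C(F)(F)F`. As drawn, from left to right, this step is a 1,3-dipolar cycloaddition of a nitrone to an imine.

Two bonds form, C2-N3 and O6-C8. C2-N4 drops to a single bond, and N3-C8 drops to a single bond. The product holds a five-membered ring made up of C2, N4, O6, C8 and N3, and the vinyl group stays on C2 as a substituent of that ring.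

The saddle point and the minima on both sides were optimised at B3LYP-D3(BJ)/def2-SVP, and every other level discussed here is a single point on those geometries. The saddle point is the exo one, and at it the reacting atoms form a ring of five atoms.

The open questions concern numbers. How high is the barrier at each level, what reaction energy goes with it, and how far do the values differ from one level to the next? This account stays with these levels and this one saddle point, and it names none of them as the right one.

The setting, unless another is named: electronic energy, B3LYP-D3(BJ)/def2-SVP, the gas phase, with a barrier measured from the separated molecules.

The geometry's own level is the natural place to start, and there the calculation gives a barrier that comes to 9.6 kcal/mol above the separated molecules, in electronic energy at B3LYP-D3(BJ)/def2-SVP in the gas phase. For the step as a whole, the same level yields a reaction energy of -18.3 kcal/mol between the separate, relaxed molecules of the two sides, in electronic energy at B3LYP-D3(BJ)/def2-SVP in the gas phase.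

The levels can then be taken by their names, one functional after another and one basis set after another. The single point nearest in name to the geometry's own level gives a barrier that comes to 19.6 kcal/mol above the separated molecules, in electronic energy at B3LYP/def2-SVP//B3LYP-D3(BJ)/def2-SVP in the gas phase. Its counterpart for the whole step is a reaction energy of -8.4 kcal/mol between the separate, relaxed molecules of the two sides, in electronic energy at B3LYP/def2-SVP//B3LYP-D3(BJ)/def2-SVP in the gas phase.

How much does the dispersion term contribute to the barrier? At B3LYP-D3(BJ)/def2-SVP, in electronic energy, the D3(BJ) dispersion term lowers the barrier, counted from the separated molecules, by 10.0 kcal/mol.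

A different functional comes next, taken on the basis set of the geometry's own level. This single point delivers a barrier that comes to 9.9 kcal/mol above the separated molecules, in electronic energy at ωB97X-D/def2-SVP//B3LYP-D3(BJ)/def2-SVP in the gas phase. For the whole step it delivers a reaction energy of -26.6 kcal/mol between the separate, relaxed molecules of the two sides, in electronic energy at ωB97X-D/def2-SVP//B3LYP-D3(BJ)/def2-SVP in the gas phase. In electronic energy in the gas phase, the change from B3LYP-D3(BJ)/def2-SVP to ωB97X-D/def2-SVP//B3LYP-D3(BJ)/def2-SVP moves the barrier, counted from the separated molecules, by 0.3 kcal/mol: the two values count as about the same.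

The remaining single point keeps that functional and changes the basis set. The calculation here arrives at a barrier that comes to 14.1 kcal/mol above the separated molecules, in electronic energy at ωB97X-D/6-311+G(d,p)//B3LYP-D3(BJ)/def2-SVP in the gas phase. The step as a whole comes out with a reaction energy of -18.9 kcal/mol between the separate, relaxed molecules of the two sides, in electronic energy at ωB97X-D/6-311+G(d,p)//B3LYP-D3(BJ)/def2-SVP in the gas phase. In electronic energy in the gas phase, the change from B3LYP-D3(BJ)/def2-SVP to ωB97X-D/6-311+G(d,p)//B3LYP-D3(BJ)/def2-SVP raises the barrier, counted from the separated molecules, by 4.5 kcal/mol.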